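`C[Si](C)(C)C[C:3]1=[CH:9][C@:4]2(C)[N:8]=[N:10][C@H:1]1[N:2]=[N:11]2`

Student: Which bonds go when this bicyclic molecule gives up its N2 and N11 bridge, and what is left on each side?

Tutor: Look at the groups on the reacting atoms in the step as drawn: `C[Si](C)(C)C[C:3]1=[CH:9][C@:4]2(C)[N:8]=[N:10][C@H:1]1[N:2]=[N:11]2>>C[Si](C)(C)C[c:3]1[cH:1][n:10][n:8][c:4](C)[cH:9]1.[N:2]#[N:11]`.

As drawn, from left to right, this step is a retro-Diels-Alder loss of dinitrogen from the bicyclic adduct of an azine and an alkyne.

Bridgehead C4 carries a methyl group and bridgehead C1 a hydrogen. C3, bonded to C1, carries a trimethylsilylmethyl group, and C9, bonded to C4, carries a hydrogen. The reactant, `C[Si](C)(C)C[C:3]1=[CH:9][C@:4]2(C)[N:8]=[N:10][C@H:1]1[N:2]=[N:11]2`, has three two-atom bridges between C1 and C4: N11-N2, N10-N8 and C9-C3, each drawn as a double bond. C4-N11 breaks and N2-C1 breaks, and the drawing marks no bond that forms between atoms previously unbonded. The N11-N2 bridge, now free of C1 and C4, stands on the product side as dinitrogen, `[N:2]#[N:11]`, with a triple bond between N2 and N11. The other product, `C[c:4]1[cH:9][c:3](C[Si](C)(C)C)[cH:1][n:10][n:8]1`, is a six-membered ring holding two adjacent nitrogens. In that ring, C1-C3, C1-N10, C4-N8 and C4-C9 gain double-bond character, and C9-C3 and N10-N8, drawn double in the reactant, stand as ring bonds beside them.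

Geometries, harmonic frequencies and energies are all computed at B3LYP-D3(BJ)/def2-SVP in the gas phase; the class is one in which one molecule becomes two; each reaction energy is the difference between the separate, relaxed molecules of the two sides: what the product side has, less what the reactant side has.

For this step the calculation gives a reaction energy of -58.9 kcal/mol in electronic energy and of -61.4 kcal/mol with zero-point energy: its correction is -2.5 kcal/mol.

Every vibration keeps some energy even at absolute zero, its zero-point energy, and the correction is the change of that energy; one molecule ends as two, so some vibrations have turned into free motion, and the product side holds less zero-point energy.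

Taking every class together, over 8,900 computed steps in which one molecule becomes two, none larger than 27 non-hydrogen atoms, the median of the corrections is -3.7 kcal/mol and four in five fall between -5.0 kcal/mol and -2.4 kcal/mol; without a class to go by, the rule by the count of molecules gives the estimate: the electronic reaction energy less 3.7 kcal/mol, with a margin of 1.3 kcal/mol.

Counting this class alone, 54 steps give a median correction of -2.4 kcal/mol, four in five between -2.5 kcal/mol and -2.2 kcal/mol; this step lies at the lower end of that range.

To estimate the reaction energy with zero-point energy of a further step of this class, take 2.4 kcal/mol off its electronic reaction energy and allow a margin of 0.2 kcal/mol, that range's farthest reach from its median, which covers at least four in five of the counted steps; such a margin covers the correction alone and says nothing of how accurate either reaction energy is.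

Here the rule by the count of molecules yields -62.6 kcal/mol and the calculation -61.4 kcal/mol: a gap of 1.2 kcal/mol, inside that rule's margin of 1.3 kcal/mol.

The class's rule, worked likewise: -58.9 kcal/mol less 2.4 kcal/mol gives -61.3 kcal/mol, and that lies 0.1 kcal/mol from the computed -61.4 kcal/mol, inside the class's margin of 0.2 kcal/mol; the nearer estimate is the class's.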